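At the reactant end of the path, the structures are what there is to read: the nitrone `C=CC[N+](=C)[O-]` and the alkene `C=CN(C)C`. The reaction as drawn is `C=CC[N+:8](=[CH2:1])[O-:4].CN(C)[CH:5]=[CH2:6]>>C=CC[N:8]1[CH2:1][CH2:6][C@@H:5](N(C)C)[O:4]1`. As drawn, from left to right, this step is a 1,3-dipolar cycloaddition of a nitrone to an alkene.

In the nitrone, N8 carries a formal positive charge and an allyl group. It is double-bonded to the methylene carbon C1 and singly bonded to O4, which carries a formal negative charge. In the alkene, C5 bears the dimethylamino group and is double-bonded to the methylene carbon C6. The drawing pairs the ends of the two partners: C1 is joined to C6, and O4 is joined to C5. Two bonds form, C1-C6 and O4-C5, and they close a five-membered ring of N8, C1, C6, C5 and O4 in the product. In the same step C1-N8 drops to a single bond, and so does C6-C5. The formal charges on N8 and O4 are gone in the product, and the allyl group on N8 stands on both sides of the arrow as drawn. The transition state on this path is endo.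

The drawing leaves the course of the path open, and the reading now turns to energies and bond orders. Unless something else is named, barriers are counted from the complex of the two partners and given in electronic energy, in the gas phase, at B3LYP-D3(BJ)/def2-SVP. Charges are IAO charges and bond orders are Wiberg bond orders in the IAO basis.

The atom pairs to watch are C1 with C6 and O4 with C5. 3% of the way along the stretch of the path in which the bonds change, the electronic energy at B3LYP-D3(BJ)/def2-SVP in the gas phase lies 4.4 kcal/mol above the complex of the two partners; C1-C6 measures 2.70 Å (bond order 0.07), O4-C5 measures 2.74 Å (0.04).

Where along the stretch does the transition state lie? The transition state is reached at 40% of the stretch of the path in which the bonds change. How high does it stand? The calculation gives a barrier that comes to 12.6 kcal/mol above the complex of the two partners, in electronic energy at B3LYP-D3(BJ)/def2-SVP in the gas phase. Beside it stands a barrier that comes to 17.6 kcal/mol above the complex of the two partners, in electronic energy at ωB97M-V/def2-TZVP//B3LYP-D3(BJ)/def2-SVP in the gas phase.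

How far have the two new bonds come at that transition state? The two forming bonds have made 36% of their change in bond order at the transition state, on average: by that measure (under 40% early, over 60% late) it is early; where it lies on the way, in per cent of the stretch, is another measure. Which of C1-C6 and O4-C5 has come further there? C1-C6 is further along than O4-C5 at the transition state.

Do these two bonds change together or one after the other? Along the path C1-C6 changes before O4-C5. In the calculation, along the path the bonds change in one stage. At which point of the stretch does each bond reach the middle of its change? C1-C6 has made half of its change by 42% of the stretch of the path in which the bonds change, and O4-C5 has made half of its change by 66% of that stretch.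

The two bonds to read once more are C1-C6 and O4-C5. 98% of the way along the stretch of the path in which the bonds change, the electronic energy at B3LYP-D3(BJ)/def2-SVP in the gas phase lies 15.7 kcal/mol below the complex of the two partners; C1-C6 measures 1.55 Å (bond order 0.98), O4-C5 measures 1.60 Å (0.78). The point at 98% of that stretch is not the path's end: its energy stands 5.6 kcal/mol above the minimum at the product end of the path. The step as a whole has a reaction energy that comes to -21.3 kcal/mol between the minima at the two ends of the path, in electronic energy at B3LYP-D3(BJ)/def2-SVP in the gas phase.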